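Trust nothing yet but the drawing. Begin at the reactant end of the path, where every bond stands as drawn on the left of this reaction: `C[Si](C)(C)[CH:3]=[N+:7]=[N-:9].C/[CH:6]=[CH:5]\C=O>>C[Si](C)(C)[C@@H:3]1[N:7]=[N:9][C@@H:6](C)[C@H:5]1C=O`. The step drawn here, read from left to right, is a 1,3-dipolar cycloaddition of a diazo compound to an alkene.

Read the left side atom by atom. In `C[Si](C)(C)[CH:3]=[N+:7]=[N-:9]` the carbon C3 carries a hydrogen and the trimethylsilyl group, and it is doubly bonded to N7, which is doubly bonded to N9; N7 bears the formal positive charge and N9 the formal negative one. In `C/[CH:6]=[CH:5]\C=O` the double bond C5-C6 has a methyl group on C6 and an aldehyde group on C5, the two drawn on the same side. Now the right side, `C[C@@H:6]1[N:9]=[N:7][C@@H:3]([Si](C)(C)C)[C@@H:5]1C=O`: C3, N7, N9, C6 and C5 make a ring of five atoms. Two bonds form, C3-C5 and N9-C6. C3-N7 drops to a single bond, and so does C5-C6. N7-N9 is drawn double on both sides. The trimethylsilyl group stays on C3, the methyl group on C6 and the aldehyde group on C5.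

That much the structures give. Distances and heights they leave open, and those can come from the calculation alone. Its terms need stating. Unless something else is named, barriers are counted from the complex of the two partners and given in electronic energy, in the gas phase, at B3LYP-D3(BJ)/def2-SVP. Also, the bond orders are of Wiberg's kind, in the IAO basis.

Look at C3 and C5, then at N9 and C6. How far apart do these two pairs stand at a point on the climb? The point at 23% of the stretch of the path in which the bonds change has an electronic energy at B3LYP-D3(BJ)/def2-SVP in the gas phase of 12.4 kcal/mol above the complex of the two partners, with 2.53 Å for C3-C5 (bond order 0.12), 2.32 Å for N9-C6 (0.17).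

Where does the transition state lie? The transition state is reached at 47% of the stretch of the path in which the bonds change. How far have the bond changes come by then? Judged by how far the bond changes have come at the transition state, 39% on average (under 40% early, over 60% late), the transition state is early; the per cent of the stretch says where it lies on the way, which is another measure. Along the path the bonds change in one stage.

The computed transition state has the reacting atoms in a ring of five atoms, and the carbonyl group on C5 is s-trans, with its oxygen on the side of its bond to C5 away from the double bond C5-C6. How high does this structure stand? The climb comes to a 17.6 kcal/mol barrier in electronic energy above the complex of the two partners at B3LYP-D3(BJ)/def2-SVP in the gas phase, and beside it stands a 19.5 kcal/mol barrier in electronic energy above the complex of the two partners at ωB97M-V/def2-TZVP//B3LYP-D3(BJ)/def2-SVP in the gas phase.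

And what do C3-C5 and N9-C6 show at the next point worth checking? The point at 49% of the stretch of the path in which the bonds change has an electronic energy at B3LYP-D3(BJ)/def2-SVP in the gas phase of 17.6 kcal/mol above the complex of the two partners, with 2.25 Å for C3-C5 (bond order 0.35), 2.06 Å for N9-C6 (0.43). Mind this: the path goes on beyond the point at 49% of that stretch: the energy there is still 34.6 kcal/mol above the minimum at the product end of the path. The calculation gives a reaction energy of -17.0 kcal/mol in electronic energy between the minima at the two ends of the path at B3LYP-D3(BJ)/def2-SVP in the gas phase. On the same geometries the more reliable ωB97M-V/def2-TZVP gives this step a reaction energy of -25.4 kcal/mol.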